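Which groups sit at the reacting atoms of this step? The step as drawn is `CC(=O)[C:3]#[N+:7][O-:9].CCS(=O)(=O)[C:4]#[N:8]>>CCS(=O)(=O)[c:4]1[o:9][n:7][c:3](C(C)=O)[n:8]1`.

The step drawn here, read from left to right, is a 1,3-dipolar cycloaddition of a nitrile oxide to a cyano group.

What does each molecule bring? In the nitrile oxide `CC(=O)[C:3]#[N+:7][O-:9]`, C3 carries an acetyl group through its carbonyl carbon and is triply bonded to N7, which bears a formal positive charge; O9, bonded to N7, bears a formal negative charge. In the other reactant, `CCS(=O)(=O)[C:4]#[N:8]`, C4 carries an ethylsulfonyl group through sulfur and is triply bonded to N8.

Which bonds are new? C3-N8 forms between the carbon of the nitrile oxide and the cyano nitrogen, and O9-C4 forms between the oxygen of the nitrile oxide and the cyano carbon.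

What becomes of the triple bonds? C3-N7 and N8-C4 are drawn as ring bonds in the product `CCS(=O)(=O)[c:4]1[n:8][c:3](C(C)=O)[n:7][o:9]1`. Its five-membered ring runs C3, N7, O9, C4, N8, and neither N7 nor O9 bears a formal charge there.

All barriers rest on electronic energies from B3LYP-D3(BJ)/def2-SVP; a barrier is counted from the separated molecules; a solvent model enters by single points alone, on the geometries optimised in the gas phase.

This step's barrier stands at 4.5 kcal/mol in the gas phase and at 6.7 kcal/mol in a conductor-like polarizable continuum model of toluene; that makes a shift of +2.2 kcal/mol.

In the class as counted, 66 steps, the shifts centre on a median of +2.0 kcal/mol, with eight of ten inside +1.4 kcal/mol to +2.7 kcal/mol; this step is one of the counted; it lies within that span.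

Turning to a further step of this class, add 2.0 kcal/mol to its barrier in the gas phase to estimate the one in the conductor-like model of toluene, in most cases within 0.7 kcal/mol, the span's greatest distance from the median; the margin is as wide as the shift scatters in the class and says nothing of a model's accuracy.

With this step's own numbers the rule reads 4.5 kcal/mol plus 2.0 kcal/mol, or 6.5 kcal/mol; in the conductor-like model of toluene the calculation finds 6.7 kcal/mol; the two lie 0.2 kcal/mol apart, inside the margin; had nothing been added, 2.2 kcal/mol would lie between the two.

How often such an estimate holds was counted on some computed cases of the class; for further cases it may hold less often.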